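Two bonds have to be made in `CC[C:4]#[N+:9][CH2-:1].[CH2:2]=[CH2:7]>>CC[C:4]1=[N:9][CH2:1][CH2:7][CH2:2]1`: C4-C2 and C1-C7. None has to break outright. C2-C7 drops to a single bond, and C4-N9 drops from a triple to a double bond. As drawn, from left to right, this step is a 1,3-dipolar cycloaddition of a nitrile ylide to an alkene.

What do you have on the left? Look at `[CH2-:1][N+:9]#[C:4]CC` first. Its chain runs from the ethyl group through C4 to N9 and ends at the methylene end C1. N9 carries the positive formal charge, C1 the negative one. So C1 and C4 are the two atoms of this molecule that take on new bonds. On the other side stands `[CH2:2]=[CH2:7]`: just C2 and C7, joined by a double bond, with their hydrogens.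

Now read the right-hand side. The product `CC[C:4]1=[N:9][CH2:1][CH2:7][CH2:2]1` has a five-membered ring and no formal charges. Walk round that ring with the labels: C4, N9, C1, C7, C2, and back to C4. The ethyl group stays on C4. Count the hydrogens and you find that none moves: C1, C2 and C7 each carry two on both sides of the arrow. So C4 is the one ring carbon with no hydrogen on it. From here on, keep your eye on two pairs of atoms, C4 with C2 and C1 with C7.

Two conventions before the numbers come in. Unless something else is named, barriers are counted from the complex of the two partners and given in electronic energy, in the gas phase, at B3LYP-D3(BJ)/def2-SVP. The bond orders are of Wiberg's kind, in the IAO basis.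

Now walk along the path from the reactant end, and look at the distance from C4 to C2 and from C1 to C7. 1% into the stretch of the path in which the bonds change, the electronic energy at B3LYP-D3(BJ)/def2-SVP in the gas phase stands at 1.9 kcal/mol above the complex of the two partners; C4-C2 is 2.75 Å long (bond order 0.08), C1-C7 is 2.95 Å long (0.07).

Where does the transition state lie? The transition state lies at 34% of the stretch of the path in which the bonds change. How far have C4-C2 and C1-C7 come there in bond order? The two forming bonds have made 22% of their change in bond order at the transition state, on average: by that measure (under 40% early, over 60% late) it is early; where it lies on the way, in per cent of the stretch, is another measure. And how high is that transition state? The climb comes to a 4.7 kcal/mol barrier in electronic energy above the complex of the two partners at B3LYP-D3(BJ)/def2-SVP in the gas phase. Right beside it stands a 6.5 kcal/mol barrier in electronic energy above the complex of the two partners at ωB97M-V/def2-TZVP//B3LYP-D3(BJ)/def2-SVP in the gas phase.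

Go on along the path and return to the same atoms, C4 with C2 and C1 with C7. 99% into the stretch of the path in which the bonds change, the electronic energy at B3LYP-D3(BJ)/def2-SVP in the gas phase stands at 55.3 kcal/mol below the complex of the two partners; C4-C2 is 1.74 Å long (bond order 0.92), C1-C7 is 1.63 Å long (0.96). The path goes on beyond the point at 99% of that stretch: the energy there is still 16.1 kcal/mol above the minimum at the product end of the path. The calculation gives a reaction energy of -71.4 kcal/mol in electronic energy between the minima at the two ends of the path at B3LYP-D3(BJ)/def2-SVP in the gas phase.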